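In `C[C:8](C)=[C:1]=O.FC(F)[C:3]#[CH:4]>>C[C:8]1(C)[C:1](=O)[C:3](C(F)F)=[CH:4]1`, which bonds change, and how far can I lean on a barrier computed for a step of this kind?

Two bonds have to be made, C8-C4 and C1-C3. None has to be broken outright: C8-C1 drops to a single bond, and C3-C4 drops from a triple bond to a double bond. The step drawn here, read from left to right, is a [2+2] cycloaddition of a ketene with an alkyne to a cyclobutenone.

Look at the ketene on the left. C8 carries two methyl groups and is doubly bonded to C1, and C1 is doubly bonded to the oxygen, so C1 stands between two double bonds and bears no other group. The alkyne on the right has its triple bond between C3 and C4. C3 carries the difluoromethyl group, a carbon with two fluorines and one hydrogen, and C4 carries a single hydrogen, so C4 is the terminal carbon of the alkyne.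

Each molecule brings two reacting atoms to the step. From the ketene come C8 and C1, from the alkyne C3 and C4. The labels give the pairing: C8, the carbon with the two methyl groups, bonds to C4, the carbon with the hydrogen, and C1, the carbonyl carbon, bonds to C3, the carbon with the difluoromethyl group. The carbon-oxygen double bond at C1 stands unchanged on both sides.

In the product a four-membered ring runs through C8, C1, C3 and C4. C8 now bears four single bonds, two of them to methyl groups, and C1 is a ring ketone carbon that keeps its oxygen.

Counted from the separated molecules: electronic energies, gas phase, geometries from B3LYP-D3(BJ)/def2-SVP throughout. This step's barrier is 21.1 kcal/mol at B3LYP-D3(BJ)/def2-SVP and 24.5 kcal/mol at B3LYP-D3(BJ)/def2-TZVP: it moves by +3.4 kcal/mol. Eight of ten of the 70 steps of its class computed alike show a move between +2.0 kcal/mol and +3.8 kcal/mol, with a median of +2.9 kcal/mol: this step lies inside that span. For a next step of this class computed alike: add the class's median to the barrier at B3LYP-D3(BJ)/def2-SVP and allow for 0.9 kcal/mol: in eight of ten or more of these steps the sum lay that near the barrier at B3LYP-D3(BJ)/def2-TZVP. On this step itself 21.1 kcal/mol with the median added gives 24.0 kcal/mol, 0.5 kcal/mol from the 24.5 kcal/mol at B3LYP-D3(BJ)/def2-TZVP: within that allowance; taken as it is, the barrier at B3LYP-D3(BJ)/def2-SVP misses that at B3LYP-D3(BJ)/def2-TZVP by 3.4 kcal/mol; this step is itself among the 70 steps counted.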